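Start with the drawing. In `COC(=O)[N-:8][N+:4](C)=[CH2:1].CO[C:6](C)=[CH2:3]>>COC(=O)[N:8]1[N:4](C)[CH2:1][CH2:3][C@@:6]1(C)OC` the alkene `[CH2:3]=[C:6](C)OC` has a bare methylene end, C3, and a substituted end, C6, which bears a methyl group and a methoxy group, with the oxygen attached straight to C6. The second alkene, `[CH2:3]=[C:6](C)CO`, keeps the methyl group on C6 and carries a hydroxymethyl group in place of the methoxy group, with a carbon attached to C6 and the oxygen on that carbon. The other partner, `[CH2:1]=[N+:4](C)[N-:8]C(=O)OC`, is the same in both reactions: a methylene end, C1, on the positively charged N4, and next to N4 the negatively charged N8, which carries the methoxycarbonyl group. Two bonds form, C1-C3 and N8-C6, in the same step. C1-N4 drops to a single bond, and C3-C6 drops to a single bond. Each product contains a five-membered ring. The group that was changed sits directly on C6, an atom that gains a bond, and its neighbour C3 gains the other one.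

What does that swap do to the barrier? Does the change show up in the bond on C6 itself, or also in the bond at the neighbouring carbon? And how evenly do the two bonds form in each member?

The setting, unless another is named: electronic energy, ωB97M-V/def2-TZVP//B3LYP-D3(BJ)/def2-SVP, the gas phase, with a barrier measured from the separated molecules. For this pair, from the methoxy member to the hydroxymethyl member the barrier in electronic energy above the separated molecules at ωB97M-V/def2-TZVP//B3LYP-D3(BJ)/def2-SVP in the gas phase goes down by 5.6 kcal/mol, from 6.6 kcal/mol to 1.0 kcal/mol. Set beside that, the barrier in electronic energy above the separated molecules at B3LYP-D3(BJ)/def2-SVP in the gas phase for the methoxy member, 0.2 kcal/mol, is higher than that for the hydroxymethyl member, -7.2 kcal/mol.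

Now to the transition states, one bond at a time. Bond orders are Wiberg bond orders in the IAO basis, at B3LYP-D3(BJ)/def2-SVP. Start with N8-C6, the new bond on the carbon that holds the changed group. How far has it come? The share of its change in bond order that N8-C6 has made at the transition state of the hydroxymethyl member, 22%, is larger than that at the transition state of the methoxy member, 12%. Then C1-C3, the new bond at the neighbouring carbon, one atom away from the changed group. The share of its change in bond order that C1-C3 has made at the transition state of the hydroxymethyl member, 39%, is larger than that at the transition state of the methoxy member, 29%. Within each member, which of the two new bonds has come further? At the transition state of the methoxy member, C1-C3 is further along than N8-C6, and C1-C3 is further along than N8-C6 at the transition state of the hydroxymethyl member. How do the two bonds stand as a pair? The mean share of their change in bond order that the two forming bonds have made at the transition state of the hydroxymethyl member, 30%, is larger than that at the transition state of the methoxy member, 20%. How evenly are they changing? The synchronicity at the transition state of the methoxy member, 0.59, is smaller than that at the transition state of the hydroxymethyl member, 0.72. And where along the path do these saddle points sit? The transition state is early in both members. Where does each step end, once the ring has closed? The reaction energy in electronic energy between the separate, relaxed molecules of the two sides at ωB97M-V/def2-TZVP//B3LYP-D3(BJ)/def2-SVP in the gas phase for the methoxy member, -48.3 kcal/mol, is higher than that for the hydroxymethyl member, -56.7 kcal/mol.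

Does the share that C1-C3 has made go along with the barrier in this pair? In this pair the lower barrier in electronic energy above the separated molecules at ωB97M-V/def2-TZVP//B3LYP-D3(BJ)/def2-SVP in the gas phase goes with the larger share of its change in bond order that C1-C3 has made at the transition state.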